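Look at the drawing and ask what sits at the reacting atoms: `FC(F)(F)c1cccc(/[CH:4]=[CH:6]/[CH2:3][N:7]=[N+:2]=[N-:5])c1>>FC(F)(F)c1cccc([C@@H:4]([N:5]=[N+:2]=[N-:7])[CH:6]=[CH2:3])c1`. On the left, you see C4 bearing a benzene ring, and that ring carries a trifluoromethyl group meta to the chain. At the other end of the chain, C3 is a methylene carbon bonded to N7 of the azide group.

As drawn, from left to right, this step is a [3,3]-sigmatropic shift of an allylic azide (Winstein rearrangement).

What are the two molecules? The one on the left is a primary azide. Its N7 is the nitrogen on carbon, N2 is the central nitrogen with the formal positive charge, and N5 is the terminal nitrogen with the formal negative charge. Its double bond, C6-C4, is drawn trans. The one on the right is an isomer of it, a secondary azide with a vinyl group made of C6 and C3.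

Which bond is new on the product side? N5-C4 forms, and N5 is now the azide nitrogen on carbon. Which bond is gone? N7-C3 breaks, and N7 is now the terminal nitrogen, with the formal negative charge. What happens between the carbons? C3-C6 rises to a double bond, and C6-C4 drops to a single bond. You can read the new end of the molecule straight off the drawing: C3 is a terminal methylene carbon on the right. And C4? On the right it is a stereocentre, drawn as a single enantiomer.

For both reaction energies the reactant side's energy is taken off the product side's: a difference between the reactant and the product, each at its lowest located minimum; the class is one in which one molecule becomes another; the geometries, the harmonic frequencies and the energies all come from one level, B3LYP-D3(BJ)/def2-SVP in the gas phase. This step has an electronic reaction energy of 4.2 kcal/mol; with zero-point energy it stands at 3.6 kcal/mol: a correction of -0.6 kcal/mol. Zero-point energy is what vibrations hold even at absolute zero; no molecule is gained or lost here, so the correction reflects stiffer or softer vibrations, not more or fewer of them. Across all classes, over 14,077 computed steps in which one molecule becomes another (none larger than 26 non-hydrogen atoms), the corrections centre on a median of 0.0 kcal/mol, with four in five between -0.9 kcal/mol and +1.8 kcal/mol; so a step of no known class is estimated by its electronic reaction energy unchanged, with 1.8 kcal/mol as the margin. In this one class 108 steps are counted: median correction -0.5 kcal/mol, four fifths of them between -0.9 kcal/mol and -0.3 kcal/mol; this step lies inside that range. To estimate the reaction energy with zero-point energy of a further step of this class, take 0.5 kcal/mol off its electronic reaction energy and allow 0.4 kcal/mol, that range's farthest reach from its median; a margin here is on the correction alone, not on the reaction energy's own accuracy. This step by the coarser rule: 4.2 kcal/mol unchanged, against 3.6 kcal/mol from the calculation, a gap of 0.6 kcal/mol, inside that rule's margin of 1.8 kcal/mol. The class's rule, worked likewise: 4.2 kcal/mol less 0.5 kcal/mol gives 3.7 kcal/mol, 0.1 kcal/mol from the computed 3.6 kcal/mol, inside the class's margin of 0.4 kcal/mol; the nearer estimate is the class's.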